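`CCC/[C:4]([CH2:5]CC)=[O+:7]/[O-:3]`

H5-O3 has to form and H5-C5 has to break, in `CCC/[C:4]([CH2:5]CC)=[O+:7]/[O-:3]>>CCC/[C:4](=[CH:5]/CC)[O:7][OH:3]`. The step drawn here, read from left to right, is a 1,4-shift of a hydrogen from the syn alkyl group of a carbonyl oxide to its end oxygen. The reactant `CCC[C:4]([CH2:5]CC)=[O+:7][O-:3]` is a carbonyl oxide on an unbranched chain of seven carbons, with C4 in the middle. C4 carries a propyl group and C5, the methylene carbon of a second propyl group, and C5 holds H5. C4 is double-bonded to O7, which bears the positive formal charge, and O7 is singly bonded to O3, which bears the negative one. H5-C5 breaks and H5-O3 forms. C5-C4 rises to a double bond, and C4-O7 drops to a single bond. The formal charges on O7 and O3 are gone in the product `CC/[CH:5]=[C:4](/CCC)[O:7][OH:3]`, an alkenyl hydroperoxide in which O3 bears the former H5 and C5 bears one hydrogen and the ethyl group. Both barriers are electronic energies in the gas phase, counted from the reactant at its lowest located minimum, on geometries from B3LYP-D3(BJ)/def2-SVP. Between B3LYP/def2-SVP and B3LYP-D3(BJ)/def2-SVP this step's barrier moves by +0.1 kcal/mol: from 18.3 kcal/mol to 18.4 kcal/mol. In its class, 52 steps computed alike, the same change comes to +0.2 kcal/mol in the median and to between -0.6 kcal/mol and +1.9 kcal/mol in eight of ten: this step lies inside that span. A small median move, +0.2 kcal/mol: the allowance is what to mind; take the barrier at B3LYP/def2-SVP of a next step computed alike and add the median of its class; the barrier at B3LYP-D3(BJ)/def2-SVP should lie within 1.7 kcal/mol of that: in the class itself that held for eight of ten or more of the steps. If nothing is added, this step's barrier at B3LYP/def2-SVP is 0.1 kcal/mol off the one at B3LYP-D3(BJ)/def2-SVP; once the median is added the distance is 0.1 kcal/mol (the sum: 18.5 kcal/mol): within the allowance. This step is one of the 52 steps counted.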